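In `[F:5][C:9][F:1].FC(F)(F)[C:3]#[C:7]c1ccc(Cl)cc1>>FC(F)(F)[C:3]1=[C:7](c2ccc(Cl)cc2)[C:9]1([F:5])[F:1]`, the reacting carbon C9 of `[F:5][C:9][F:1]` carries two fluorine atoms, F5 and F1, and has no further bond as drawn. The partner, `FC(F)(F)[C:3]#[C:7]c1ccc(Cl)cc1`, has its reacting atoms in a carbon-carbon triple bond, C3-C7. On C3 sits a trifluoromethyl group, whose own carbon bears three fluorine atoms. On C7 sits a benzene ring, attached directly to the alkyne carbon and carrying a chlorine atom at the para position. The two alkyne carbons carry different groups, a saturated carbon on C3 and a ring carbon on C7, while both substituents on C9 are fluorine. As drawn, from left to right, this step is an addition of a singlet carbene to an alkyne (a cyclopropene forms). Two bonds form, C9-C3 and C9-C7, and both start from the one carbon C9, which reaches the two ends of the triple bond in the same step. The two reactants combine into one molecule, with every atom of each present in it. The C3-C7 bond, triple in the alkyne, is drawn double in `FC(F)(F)[C:3]1=[C:7](c2ccc(Cl)cc2)[C:9]1([F:5])[F:1]`. What is new in that product is a three-membered ring of C3, C7 and C9 with the double bond inside it, and C9 now has four bonds, two to the ring carbons and two to F5 and F1. On geometries from B3LYP-D3(BJ)/def2-SVP throughout: electronic energies in the gas phase, with barriers from the separated molecules. +3.5 kcal/mol: by so much this step's barrier moves from B3LYP-D3(BJ)/def2-SVP, 5.6 kcal/mol, to B3LYP-D3(BJ)/def2-TZVP, 9.1 kcal/mol. In its class the 112 steps computed alike have a median move of +2.9 kcal/mol; the middle eight tenths reach from +2.1 kcal/mol to +3.5 kcal/mol: this step lies at the upper edge of that span. For a next step computed alike, put the B3LYP-D3(BJ)/def2-TZVP barrier at the B3LYP-D3(BJ)/def2-SVP barrier plus the class's median, allowance 0.8 kcal/mol: for eight of ten or more of the counted steps the allowance was enough. With nothing added this step's barriers at B3LYP-D3(BJ)/def2-SVP and at B3LYP-D3(BJ)/def2-TZVP lie 3.5 kcal/mol apart; counting the median in, the sum is 8.5 kcal/mol, the distance 0.6 kcal/mol: within the allowance. This step belongs to the 112 steps counted.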